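`[CuH:1]<-1<-2(<-[P](CC[P]1(C)C)(C)C)<-[CH2:3]=[CH:4]2C/N=C1/N(C(C(=O)S1)=O)NC(c1ccncc1)=O`

Phosphorus atoms, the hydride H1 and the alkene C3-C4 all sit on Cu1. I write the step down: `[CuH:1]<-1<-2(<-[P](CC[P]1(C)C)(C)C)<-[CH2:3]=[CH:4]2C/N=C1/N(C(C(=O)S1)=O)NC(c1ccncc1)=O>>[Cu:1]<-1([CH2:3][CH2:4]C/N=C2\SC(=O)C(N2NC(=O)c2ccncc2)=O)<-[P](C)(CC[P]1(C)C)C`. In the starting complex Cu1 carries bis(dimethylphosphino)ethane. The alkene holds the metal side-on through C3 and C4. C3 is a terminal methylene. C4 carries a chain that ends in an imine on a ring of sulfur, nitrogen and carbonyl groups, and that ring bears an amide. That whole side chain keeps its bonds through the step. I track H1, C4 and Cu1. In the drawing C4-H1 forms, and Cu1-H1 and Cu1-C4 break. The bond Cu1-C3 stays, and C3-C4 passes from a double bond to a single bond. As drawn, the step is an insertion of an alkene into a copper-hydrogen bond that leaves copper on the end carbon.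

Two things stay open in the drawing. Which alkene carbon takes H1, and what decided that? The direction of addition was fixed by the drawing and not found by the calculation, and the direction that puts Cu1 on C4 is not told here. Does the hydride go for another group before it reaches the alkene? Whether the hydride would take another group of the molecule first was not examined. I also ask which spin state I am dealing with. All three points were calculated with paired spins, as a singlet. Now I turn to the shapes. OrbMol v2 (a neural network potential) produced both energies and geometries; the potential was trained to reproduce ωB97M-V/def2-TZVPD, and a small network, taught at that level on copper hydride insertions that leave copper on the inner carbon and on like steps at other metals, but on none that leave copper on the end carbon, corrected both geometries and energies.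

How far has H1 left the metal at the top? Cu1-H1 is 1.58 Å at the outset and 1.60 Å at the top. How far has it reached toward C4? At the top C4-H1 reads 1.66 Å. Has C4 given up its hold on the metal by then? Cu1-C4 is 2.09 Å both at the outset and at the top. I check the alkene bond too. At the outset C4-C3 is 1.37 Å, at the top 1.42 Å. At the finish Cu1 holds C3 alone, and C4 holds the former H1. What are the lengths there? Bond lengths at the end are not given, as too few were checked.

I move on to the energies. The measure is gas-phase electronic energy, from the first minimum. The path climbs to a saddle point 6.4 kcal/mol above the start. A single starting conformer underlies the barrier. Counted from the start, the final form is 18.4 kcal/mol lower. I also note a barrier of 24.8 kcal/mol for the way back. Zero-point energy is not part of the electronic energies, and a hydrogen moves in this step.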